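`FC(F)(F)[C:2](=[CH2:6])[CH2:9][CH2:8][C:5](C(F)(F)F)=[CH2:3]`

Two sigma bonds carry this rearrangement: C6-C3 forms between the two terminal methylene carbons, and C9-C8 breaks in the middle of the chain. The reactant, `FC(F)(F)[C:2](=[CH2:6])[CH2:9][CH2:8][C:5](C(F)(F)F)=[CH2:3]`, is a chain of six carbons. C6 is doubly bonded to C2, C2 is joined to C9, C9 to C8, C8 to C5, and C5 is doubly bonded to C3. C2 and C5 each bear a trifluoromethyl group. In the product, `FC(F)(F)[C:2]([CH2:6][CH2:3][C:5](C(F)(F)F)=[CH2:8])=[CH2:9]`, the chain is joined through C6 and C3, and the methylene ends are now C9 and C8. Around these two events the drawn double bonds shift. C6-C2 drops to a single bond and C5-C3 drops to a single bond, while C2-C9 rises to a double bond and C8-C5 rises to a double bond. Stripped of its labels, the product is written as `C=C(CCC(=C)C(F)(F)F)C(F)(F)F`, the same string as the reactant; the labels alone tell the two ends of the path apart.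

At the transition state the reacting atoms form a ring of six atoms, in a chair shape. The drawn structures leave several matters open. How far have the forming bond and the breaking bond each come at a given point of the path? Do the bond changes run in one stage or in several? Where on the path does the transition state lie, and how high is it?

Two conventions are needed for what follows. On the measure of bonding, the bond orders are of Wiberg's kind, in the IAO basis. On the energies, barriers are counted from the minimum at the reactant end of the path; unless something else is named they are given in electronic energy, in the gas phase, at B3LYP-D3(BJ)/def2-SVP.

The quantities of interest on the climb are the distance between C6 and C3 and the length of the central sigma bond. In the calculation, at 27% of the stretch of the path in which the bonds change the electronic energy at B3LYP-D3(BJ)/def2-SVP in the gas phase is 20.6 kcal/mol above the minimum at the reactant end of the path, with C6-C3 at 2.17 Å (bond order 0.24), C9-C8 at 1.66 Å (0.86).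

What to look at next is the point at which each of the two bonds passes the middle of its own change. For the new bond, C6-C3 is half changed at 43% of the stretch of the path in which the bonds change. For the old one, C9-C8 is half changed at 57% of that stretch. As to the overall character of the change, along the path the bonds change in one stage.

The question of the saddle point comes next. Its location is plain: the transition state comes at 50% of the stretch of the path in which the bonds change, and judged by how far the bond changes have come, the transition state is central. The height found for it is a barrier in electronic energy above the minimum at the reactant end of the path at B3LYP-D3(BJ)/def2-SVP in the gas phase that comes to 28.8 kcal/mol. A single-point evaluation on the same geometry returns a barrier in electronic energy above the minimum at the reactant end of the path at ωB97M-V/def2-TZVP//B3LYP-D3(BJ)/def2-SVP in the gas phase that comes to 33.6 kcal/mol.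

What remains is the far end of the stretch, where the matters to inspect are the length of the new sigma bond, the separation of C9 and C8, and the energy that the molecule still holds. The computed path shows that at 100% of the stretch of the path in which the bonds change the electronic energy at B3LYP-D3(BJ)/def2-SVP in the gas phase is 8.8 kcal/mol above the minimum at the reactant end of the path, with C6-C3 at 1.58 Å (bond order 0.94), C9-C8 at 2.58 Å (0.06).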